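The step under discussion is drawn as `CO[C:8](=[CH2:4])[O:1][CH2:2]/[CH:9]=[CH:5]/c1ccc(Cl)cc1>>CO[C:8]([CH2:4][C@H:5](c1ccc(Cl)cc1)[CH:9]=[CH2:2])=[O:1]`. On the left, C8 carries a methoxy group and O1 and is doubly bonded to the methylene carbon C4. From O1 the chain runs through the methylene carbon C2 to the alkene carbons C9 and C5. C5, at the other end of that alkene, carries a phenyl ring with a chlorine para to the point of attachment. The reacting atoms are therefore the two ends of one chain, joined through O1, with the methoxy group next to one end and the aryl ring on the other.

As drawn, from left to right, this step is a Claisen-type [3,3]-sigmatropic rearrangement of an allyl vinyl or allyl aryl ether, sulfide or amine.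

Reading across the arrow, C4-C5 forms and O1-C2 breaks in the same step. C8-O1 rises to a double bond, C2-C9 rises to a double bond, C4-C8 drops to a single bond and C9-C5 drops to a single bond. The product thus holds an ester group and a terminal vinyl group, with the aryl ring on C5.

The saddle point and the minima on both sides were optimised at B3LYP-D3(BJ)/def2-SVP. At the saddle point the reacting atoms form a ring of six atoms, in a chair. The two other levels, M06-2X/6-311+G(d,p) and ωB97M-V/def2-TZVP, are single points on those geometries. Which level stands closest to the truth lies outside this comparison, which concerns this one saddle point alone. How high is the barrier, and how far does its number differ from level to level?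

Unless something else is named, an energy here is an electronic energy at B3LYP-D3(BJ)/def2-SVP in the gas phase and a barrier is counted from the reactant at its lowest located minimum. The shifts come first, one level after another. With B3LYP-D3(BJ)/def2-SVP as the reference, M06-2X/6-311+G(d,p)//B3LYP-D3(BJ)/def2-SVP gives a barrier, counted from the reactant at its lowest located minimum, that is 5.5 kcal/mol higher, in electronic energy in the gas phase. For the remaining level, with B3LYP-D3(BJ)/def2-SVP as the reference, ωB97M-V/def2-TZVP//B3LYP-D3(BJ)/def2-SVP gives a barrier, counted from the reactant at its lowest located minimum, that is 5.1 kcal/mol higher, in electronic energy in the gas phase. As for the height of the barrier itself, one set of structures, the saddle point and the minima on both sides as optimised at B3LYP-D3(BJ)/def2-SVP, gives a barrier in electronic energy above the reactant at its lowest located minimum in the gas phase of 19.4 kcal/mol at B3LYP-D3(BJ)/def2-SVP, 24.9 kcal/mol at M06-2X/6-311+G(d,p) and 24.5 kcal/mol at ωB97M-V/def2-TZVP.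

What of the product, at the other end of the path? The calculation assigns the step a reaction energy that comes to -31.2 kcal/mol between the reactant and the product, each at its lowest located minimum, in electronic energy at B3LYP-D3(BJ)/def2-SVP in the gas phase. The first of the single points yields a reaction energy that comes to -32.7 kcal/mol between the reactant and the product, each at its lowest located minimum, in electronic energy at M06-2X/6-311+G(d,p)//B3LYP-D3(BJ)/def2-SVP in the gas phase. The second yields a reaction energy that comes to -34.0 kcal/mol between the reactant and the product, each at its lowest located minimum, in electronic energy at ωB97M-V/def2-TZVP//B3LYP-D3(BJ)/def2-SVP in the gas phase.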